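Question: for the step `CC[N:5](/[CH:6]=[N:7]/c1ccncc1)[C:8](C)=O>>CC/[N:5]=[CH:6]/[N:7](c1ccncc1)[C:8](C)=O`, how high is the barrier at each level of theory, with all structures taken from a single optimisation?

C8-N7 has to form and C8-N5 has to break. As drawn, from left to right, this step is a 1,3-shift of an acyl group between the two nitrogens of an amidine. C8 is the carbonyl carbon of the acetyl group. In the reactant it is bonded to N5, the nitrogen that also carries the ethyl group; in the product it is bonded to N7, the nitrogen that also carries the pyridine ring. N5-C6 rises to a double bond and C6-N7 drops to a single bond, so the carbon-nitrogen double bond of the amidine changes place.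

The saddle point and the minima on both sides were optimised at B3LYP-D3(BJ)/def2-SVP, and every other level named here is a single point on those structures. What is the barrier at the level of the optimisation? What does each single point give for that barrier and for the reaction energy? By how much does each barrier differ from the one at the level of the optimisation?

Here the level is B3LYP-D3(BJ)/def2-SVP in the gas phase, energies are told in electronic energy and a barrier is measured from the reactant at its lowest located minimum, save where something else is named. The level of the optimisation itself has a barrier that comes to 38.8 kcal/mol in electronic energy above the reactant at its lowest located minimum at B3LYP-D3(BJ)/def2-SVP in the gas phase. The first single point swaps only the basis set and gives a barrier that comes to 38.7 kcal/mol in electronic energy above the reactant at its lowest located minimum at B3LYP-D3(BJ)/def2-TZVP//B3LYP-D3(BJ)/def2-SVP in the gas phase. A different functional, with the basis set of the optimisation, gives a barrier that comes to 40.4 kcal/mol in electronic energy above the reactant at its lowest located minimum at ωB97X-D/def2-SVP//B3LYP-D3(BJ)/def2-SVP in the gas phase. That functional with another basis set has a barrier that comes to 40.6 kcal/mol in electronic energy above the reactant at its lowest located minimum at ωB97X-D/6-311+G(d,p)//B3LYP-D3(BJ)/def2-SVP in the gas phase. A third functional, with the basis set of the first single point, has a barrier that comes to 40.7 kcal/mol in electronic energy above the reactant at its lowest located minimum at ωB97M-V/def2-TZVP//B3LYP-D3(BJ)/def2-SVP in the gas phase.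

Now the energy of the whole step, taken in the same sequence. The level of the optimisation has a 7.5 kcal/mol reaction energy in electronic energy between the reactant and the product, each at its lowest located minimum at B3LYP-D3(BJ)/def2-SVP in the gas phase. The first single point comes with a 6.8 kcal/mol reaction energy in electronic energy between the reactant and the product, each at its lowest located minimum at B3LYP-D3(BJ)/def2-TZVP//B3LYP-D3(BJ)/def2-SVP in the gas phase. The second has a 7.4 kcal/mol reaction energy in electronic energy between the reactant and the product, each at its lowest located minimum at ωB97X-D/def2-SVP//B3LYP-D3(BJ)/def2-SVP in the gas phase. The third has a 6.8 kcal/mol reaction energy in electronic energy between the reactant and the product, each at its lowest located minimum at ωB97X-D/6-311+G(d,p)//B3LYP-D3(BJ)/def2-SVP in the gas phase. The fourth has a 6.3 kcal/mol reaction energy in electronic energy between the reactant and the product, each at its lowest located minimum at ωB97M-V/def2-TZVP//B3LYP-D3(BJ)/def2-SVP in the gas phase.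

What remains is the shift of each barrier, in the same sequence again. For the first single point, set against B3LYP-D3(BJ)/def2-SVP, B3LYP-D3(BJ)/def2-TZVP//B3LYP-D3(BJ)/def2-SVP moves the barrier, counted from the reactant at its lowest located minimum, by 0.1 kcal/mol: the two values count as about the same; both barriers are in electronic energy in the gas phase. For the second, set against B3LYP-D3(BJ)/def2-SVP, ωB97X-D/def2-SVP//B3LYP-D3(BJ)/def2-SVP raises the barrier, counted from the reactant at its lowest located minimum, by 1.6 kcal/mol; both barriers are in electronic energy in the gas phase. For the third, set against B3LYP-D3(BJ)/def2-SVP, ωB97X-D/6-311+G(d,p)//B3LYP-D3(BJ)/def2-SVP raises the barrier, counted from the reactant at its lowest located minimum, by 1.8 kcal/mol; both barriers are in electronic energy in the gas phase. For the fourth, set against B3LYP-D3(BJ)/def2-SVP, ωB97M-V/def2-TZVP//B3LYP-D3(BJ)/def2-SVP raises the barrier, counted from the reactant at its lowest located minimum, by 1.9 kcal/mol; both barriers are in electronic energy in the gas phase.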